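`C[C@:4]1(OC(F)(F)F)[CH:8]=[CH:9][CH2:5]1`

Take the bonds to be made and broken among C4, C5, C8 and C9 in this reaction: `C[C@:4]1(OC(F)(F)F)[CH:8]=[CH:9][CH2:5]1>>C/[C:4](OC(F)(F)F)=[CH:8]\[CH:9]=[CH2:5]`. As drawn, from left to right, this step is an electrocyclic ring opening of a cyclobutene.

What do you have on the left? A four-membered carbon ring, running from C4 through C8 and C9 to C5, with C5 joined back to C4. C8 and C9 share the ring's double bond, and each of them bears one hydrogen. C5 is a methylene carbon with two hydrogens. C4 carries no hydrogen: beside its two ring bonds it bears a methyl group and a trifluoromethoxy group, attached through oxygen, and as drawn it is a stereocentre.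

What has to break? C4-C5, the single bond between that substituted carbon and the methylene carbon. It is the one bond that breaks, and no bond forms between atoms that were apart on the left. The other three changes are changes of order. C4-C8 rises to a double bond. C9-C5 rises to a double bond. C8-C9 drops to a single bond. All four ring atoms take part, while the bonds to the methyl group and to the oxygen stay as drawn.

And on the right? The ring is gone, and you have an open chain of four carbons carrying two double bonds. C4 is no longer a stereocentre and bears the methyl and trifluoromethoxy groups on a doubly bonded carbon, and C5 ends the chain as a terminal methylene. As drawn, the methyl group stands on the same side of the double bond at C4 as C9 does, and the trifluoromethoxy group stands on the opposite side.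

Gas phase, electronic energies, barriers from the reactant at its lowest located minimum; the geometries come from B3LYP-D3(BJ)/def2-SVP. The barrier of this step: 31.2 kcal/mol at B3LYP/def2-SVP; 30.9 kcal/mol at B3LYP-D3(BJ)/def2-SVP; the move, -0.3 kcal/mol. Over 208 steps of the class, computed alike, that change has a median of -0.7 kcal/mol; its middle eight tenths run from -1.0 kcal/mol to +0.1 kcal/mol: this step lies inside that span. The barrier at B3LYP/def2-SVP with the class's median added came within 0.8 kcal/mol of the barrier at B3LYP-D3(BJ)/def2-SVP in eight of ten or more of these steps: allow for as much on a next step of the class. On this step itself 31.2 kcal/mol with the median added gives 30.5 kcal/mol, 0.4 kcal/mol from the 30.9 kcal/mol at B3LYP-D3(BJ)/def2-SVP: within that allowance.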